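`C=[C:6](NN)[CH:8]1[O:1][CH:7]1O`

Let us start with the bookkeeping, and you can check it against the drawing as we go. One bond forms: C7-C6. Two bonds break: C8-C6 and C7-O1. The whole change, with labels on the reacting atoms, is `C=[C:6](NN)[CH:8]1[O:1][CH:7]1O>>C=[C:6](NN)[CH:7](O)[CH:8]=[O:1]`.

Look at the reactant, `C=[C:6](NN)[CH:8]1[O:1][CH:7]1O`. O1, C7 and C8 make a ring of three atoms. C7 carries a hydroxyl group. C8 carries C6, and C6 in turn bears a methylene end and a hydrazine group. Now look at the product, `C=[C:6](NN)[CH:7](O)[CH:8]=[O:1]`. The small ring is gone. C6 sits on C7, and the hydroxyl group is still on that same carbon. C8 keeps O1 and its hydrogen, and C8-O1 rises to a double bond, so C8 ends as an aldehyde carbon.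

Which atoms take part? Count them: C6, C7, C8 and O1. In the transition state these reacting atoms form a ring of four atoms.

That leaves you with three questions. Do the ring opening and the shift of C6 run side by side, or one after the other? Where on the path does the transition state lie? And how high is the barrier?

You need two conventions in hand to follow the path. For the energies, barriers are counted from the minimum at the reactant end of the path; unless something else is named they are given in electronic energy, in the gas phase, at B3LYP-D3(BJ)/def2-SVP. For the bonding, the charges are IAO charges and the bond orders are of Wiberg's kind, in the IAO basis.

Now walk from the reactant end. At the start of the stretch, keep your eye on the three distances around C7 and C6. 2% into the stretch of the path in which the bonds change, the electronic energy at B3LYP-D3(BJ)/def2-SVP in the gas phase stands at 15.7 kcal/mol above the minimum at the reactant end of the path; C7-C6 is 2.45 Å long (bond order 0.01), C8-C6 is 1.49 Å long (0.97), C7-O1 is 1.57 Å long (0.81).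

What do you look at next? The gap between C7 and O1, set against the distance from C6 to each of its two carbon partners. The calculation gives you a point in the middle of the stretch for that. 50% into that stretch the energy stands at 44.4 kcal/mol; C7-C6 is 2.23 Å long (bond order 0.11), C8-C6 is 1.58 Å long (0.83), C7-O1 is 2.33 Å long (0.22).

Where is the top? According to the calculation, the transition state lies at 56% of the stretch of the path in which the bonds change. And how is that position to be judged? Judged by how far the bond changes have come, the transition state is central.

Now the question of sequence. Take the opening of the ring and the new carbon-carbon bond as a pair: along the path C7-C6 lags behind C7-O1. Take the opening of the ring and the old carbon-carbon bond as a pair: along the path C8-C6 lags behind C7-O1. Does that split the path into separate parts? The calculation says that the path has a single stage.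

That leaves the height of the barrier. For the path you have just walked, the calculation gives a barrier in electronic energy above the minimum at the reactant end of the path at B3LYP-D3(BJ)/def2-SVP in the gas phase that comes to 45.0 kcal/mol. On the same geometries, the second treatment gives a barrier in electronic energy above the minimum at the reactant end of the path at ωB97M-V/def2-TZVP//B3LYP-D3(BJ)/def2-SVP in the gas phase that comes to 48.9 kcal/mol.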